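We begin at the reactant end of the path, where every bond stands as drawn. Let us put the whole step on the board: `CC(=O)/[CH:9]=[N+:3](/C)[O-:8].CCCC[C:5]#[CH:1]>>CCCC[C:5]1=[CH:1][O:8][N:3](C)[C@@H:9]1C(C)=O`. On the left we have the nitrone `CC(=O)/[CH:9]=[N+:3](/C)[O-:8]`. C9 carries one hydrogen and an acetyl group and is double-bonded to N3. N3 also carries a methyl group and O8, and the drawing puts a formal positive charge on N3 and a formal negative charge on O8. Its partner is the alkyne `CCCC[C:5]#[CH:1]`, with one hydrogen on C1 and a butyl chain on C5.

The step drawn here, read from left to right, is a 1,3-dipolar cycloaddition of a nitrone to an alkyne.

Two bonds form, C9-C5 and O8-C1. In the molecule on the right of the arrow, C9, N3, O8, C1 and C5 make up a ring of five atoms. The acetyl group stays on C9 there, the methyl group stays on N3, and the butyl chain stays on C5. C9-N3 drops to a single bond. C5-C1 is a triple bond on the left of the arrow and a double bond on the right. O8 has C1 as a second neighbour beside N3, and the hydrogen on C1 stays where it is.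

A word on our numbers before we walk the path: the setting, unless another is named: electronic energy, B3LYP-D3(BJ)/def2-SVP, the gas phase, with a barrier measured from the complex of the two partners. For the bonds, by bond order is meant the Wiberg bond order in the IAO basis, by charge the IAO charge.

Our eyes go to C9-C5 and O8-C1: 27% into the stretch of the path in which the bonds change, the electronic energy at B3LYP-D3(BJ)/def2-SVP in the gas phase stands at 14.0 kcal/mol above the complex of the two partners; C9-C5 is 2.44 Å long (bond order 0.15), O8-C1 is 2.20 Å long (0.19).

Where does the transition state lie on this stretch? The transition state comes at 43% of the stretch of the path in which the bonds change. How high is that saddle point? The calculation gives a 16.7 kcal/mol barrier at B3LYP-D3(BJ)/def2-SVP in the gas phase, in electronic energy, above the complex of the two partners. Beside it stands a 19.0 kcal/mol barrier at ωB97M-V/def2-TZVP//B3LYP-D3(BJ)/def2-SVP in the gas phase, in electronic energy, above the complex of the two partners.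

And is this transition state early or late? Early or late is judged here by the bond orders: on average the two forming bonds have come 33% of their way at the transition state (early under 40%, late over 60%), which makes it early; the place on the way, in per cent of the stretch, is a second measure.

Do C9-C5 and O8-C1 change together or one after the other? Along the path O8-C1 and C9-C5 change together. C9-C5 reaches half of its change at 56% of the stretch of the path in which the bonds change, and O8-C1 reaches half of its change at 55% of that stretch.

We turn once more to the pairs C9 and C5, O8 and C1: 77% into the stretch of the path in which the bonds change, the electronic energy at B3LYP-D3(BJ)/def2-SVP in the gas phase stands at 3.3 kcal/mol below the complex of the two partners; C9-C5 is 1.85 Å long (bond order 0.74), O8-C1 is 1.65 Å long (0.82).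

At 77% of that stretch the path is not yet at its end: the energy there lies 33.9 kcal/mol above the minimum at the product end of the path. For the step we have a reaction energy of -37.2 kcal/mol at B3LYP-D3(BJ)/def2-SVP in the gas phase, in electronic energy, between the minima at the two ends of the path.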